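I start with what is drawn. One partner is `[N-:6]=[N+:9]=[O:8]`. It is a chain of three atoms with N9 in the middle, N6 at one end and O8 at the other. N9 carries a formal plus, N6 a formal minus. The other partner is `c1ccc(C[C:3]#[CH:5])nc1`. Its reacting part is the triple bond C3-C5. C5 carries a hydrogen and nothing else. C3 carries a methylene group, and that methylene is tied to a pyridine ring at the carbon next to the ring nitrogen.

Now the fork. The two ends of the chain must each bond to one alkyne carbon, and I see two ways to do that. I write the first one down: `[N-:6]=[N+:9]=[O:8].c1ccc(C[C:3]#[CH:5])nc1>>c1ccc(C[c:3]2[o:8][n:9][n:6][cH:5]2)nc1`. Here O8-C3 forms and N6-C5 forms. The product is `c1ccc(Cc2cnno2)nc1`, and I call this the substituted carbon at oxygen path. I write the second one down: `[N-:6]=[N+:9]=[O:8].c1ccc(C[C:3]#[CH:5])nc1>>c1ccc(C[c:3]2[n:6][n:9][o:8][cH:5]2)nc1`. Here O8-C5 forms and N6-C3 forms. The product is `c1ccc(C[c:3]2[cH:5][o:8][n:9][n:6]2)nc1`, and I call this the substituted carbon at nitrogen path. Each product has a ring of five atoms, with N9 still between N6 and O8.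

Next, what one might guess from the structures alone. The forecaster reasoned that the new carbon-nitrogen bond would run ahead of the carbon-oxygen bond. It argued that this bond should go to the unsubstituted end C5. It expected positive character to gather on C3, and it thought that the alkyl-type group there would stabilise that charge. The forecaster expected that the substituted carbon at oxygen path would have the lower barrier.

One convention now: unless the sentence names something else, read every energy as electronic energy at ωB97M-V/def2-TZVP on geometries from B3LYP-D3(BJ)/def2-SVP in the gas phase and every barrier as measured from the separated molecules. The blind forecast that the substituted carbon at oxygen path would have the lower barrier does not hold: the barrier in electronic energy above the separated molecules at ωB97M-V/def2-TZVP//B3LYP-D3(BJ)/def2-SVP in the gas phase on the substituted carbon at nitrogen path, 29.4 kcal/mol, and that on the substituted carbon at oxygen path, 28.8 kcal/mol, are about the same.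

I go into the transition states next. In each one the reacting atoms form a ring of five atoms. I need a yardstick for bond progress: the bond orders are of Wiberg's kind, in the IAO basis, at B3LYP-D3(BJ)/def2-SVP. I take the substituted carbon at oxygen path. O8-C3 has covered 22% of the way to its product bond order at the transition state of the substituted carbon at oxygen path, and N6-C5 has covered 31% of the way to its product bond order.

Now the other path, with the same question and new atoms. O8-C5 has covered 25% of the way to its product bond order at the transition state of the substituted carbon at nitrogen path, and N6-C3 has covered 30% of the way to its product bond order. For that pair, at the transition state of the substituted carbon at nitrogen path, N6-C3 and O8-C5 are about equally far along.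

Back to the two barriers, and I commit to a reading of the gap. The barrier in electronic energy above the separated molecules at ωB97M-V/def2-TZVP//B3LYP-D3(BJ)/def2-SVP in the gas phase of the substituted carbon at oxygen path and that of the substituted carbon at nitrogen path lie 0.6 kcal/mol apart, which counts as about the same. Is there a winner between the two? The substituted carbon at oxygen path and the substituted carbon at nitrogen path lie too close to name a winner.

What sets the two transition states apart? I ask one thing at a time. I begin with how far the forming bonds have come. The mean share of their change in bond order that the two forming bonds have made at the transition state of the substituted carbon at nitrogen path, 28%, and that at the transition state of the substituted carbon at oxygen path, 27%, are about the same. Then I ask how evenly they form. The synchronicity at the transition state of the substituted carbon at nitrogen path, 0.92, is larger than that at the transition state of the substituted carbon at oxygen path, 0.83. Then I place the saddle points on their paths: the transition state is early in both paths.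

I turn to the two products. The reaction energy in electronic energy between the separate, relaxed molecules of the two sides at ωB97M-V/def2-TZVP//B3LYP-D3(BJ)/def2-SVP in the gas phase on the substituted carbon at nitrogen path, -45.5 kcal/mol, and that on the substituted carbon at oxygen path, -46.1 kcal/mol, are about the same.

One more check remains, on the energies from the geometry step. The barrier in electronic energy above the separated molecules at B3LYP-D3(BJ)/def2-SVP in the gas phase on the substituted carbon at nitrogen path, 24.2 kcal/mol, and that on the substituted carbon at oxygen path, 23.4 kcal/mol, are about the same.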